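`c1cc(ccc1C)S(c1[c:3]c(OC[CH:2]=[CH2:1])c(Sc2ccccc2)c(n1)C)(=O)=O`

In the reactant the radical centre C3 is a ring carbon of a pyridine, and it bears no substituent. One neighbour of C3 carries a tolylsulfonyl group. The other neighbour carries the allyloxy group, whose inner alkene carbon is C2 and whose terminal alkene carbon is C1. Next to that allyloxy carbon stands a phenylsulfanyl group. The reaction as drawn is `c1cc(ccc1C)S(c1[c:3]c(OC[CH:2]=[CH2:1])c(Sc2ccccc2)c(n1)C)(=O)=O>>c1cc(ccc1)Sc1c2OC[CH:2][CH2:1][c:3]2c(nc1C)S(c1ccc(cc1)C)(=O)=O`. The step is an attack of an aryl radical on an allyl group that closes a six-membered ring. The new bond is C1-C3, and C1-C2 falls to a single bond. In the product the ether oxygen belongs to a new ring, and C2 bears the unpaired electron.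

The forecaster reasoned that the aryl radical should be very reactive, since the new bond to carbon should be much stronger than the alkene pi bond lost. It reasoned that the transition state should therefore be early, with a long forming bond. The forecaster thought the main cost would be the bending of the short tether, so that the radical orbital could reach the far alkene end. The forecaster reasoned that the barrier should be that of an intermolecular aryl radical addition plus an extra cost for this bending.

For the alkene bond the computation gives C1-C2 at 1.33 Å at the path's start, a C1-C2 distance of 1.35 Å in the transition state and then a C1-C2 distance of 1.48 Å at the product end. The new bond shows a C1-C3 length of 2.34 Å in the transition structure and a C1-C3 distance of 1.51 Å at the product end. The blind guess of 2.32 Å for C1-C3 at the saddle lay 0.02 Å too short.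

Now the energies. OrbMol v2 (a neural network potential) supplied both geometries and energies. Barriers count from the path's first minimum, as gas-phase electronic energy. The step has a barrier of 3.4 kcal/mol. The blind forecast of 7.0 kcal/mol for the barrier proved 3.6 kcal/mol too high. For the step as a whole the computation shows a reaction energy of -40.3 kcal/mol, between the path's two minima. The barrier is that of one starting conformer. The potential imitates ωB97M-V/def2-TZVPD.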